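`CC(=O)[N-:5]/[N+:9](C)=[N:3]/C.c1ccc([C:8]#[CH:7])nc1>>CC(=O)[N:5]1[N:9](C)[N:3](C)[CH:7]=[C:8]1c1ccccn1`

`CC(=O)[N-:5]/[N+:9](C)=[N:3]/C.c1cncc([C:8]#[CH:7])c1>>CC(=O)[N:5]1[N:9](C)[N:3](C)[CH:7]=[C:8]1c1cccnc1`

As drawn, from left to right, either reaction is a 1,3-dipolar cycloaddition of an azimine to an alkyne.

The single change between the two structures lies in the alkyne: the 2-pyridyl member carries a pyridine ring joined to C8 through the ring carbon next to the ring nitrogen, and the 3-pyridyl member carries the same ring joined through a ring carbon that has one carbon atom between it and the ring nitrogen. This group sits directly on C8, an atom that gains a bond in the reaction; the ring nitrogen stands two bonds from C8 in the 2-pyridyl member and three bonds from C8 in the 3-pyridyl member. The other partner is the same in both reactions: an azimine, a chain of the three nitrogen atoms N5, N9 and N3. N5 bears an acetyl group and the formal negative charge, N9 bears a methyl group and the formal positive charge, and N3 bears a methyl group and is drawn double-bonded to N9. The alkyne is terminal: C7 carries a hydrogen atom and is triply bonded to C8. In both reactions two bonds form, N3-C7 and N5-C8, so the ends of the azimine chain close onto the two alkyne carbons; no bond breaks. N3-N9 drops to a single bond, and C7-C8 drops to a double bond. Each product is an uncharged five-membered ring of N5, N9, N3, C7 and C8, with the acetyl group on N5, methyl groups on N9 and N3, and the pyridine ring on C8, attached as in its alkyne.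

Electronic energy and the gas phase apply to every barrier here; a gap is called only where it is larger than 1.0 kcal/mol; the energies at both levels rest on the geometries optimised at B3LYP-D3(BJ)/def2-SVP; either member's barrier starts from the separated molecules. At M06-2X/def2-TZVP the barrier is 12.9 kcal/mol for the 2-pyridyl member and 15.0 kcal/mol for the 3-pyridyl member; the 2-pyridyl member's is the lower by 2.1 kcal/mol. For the 2-pyridyl member the barrier at ωB97M-V/def2-TZVP is 12.3 kcal/mol, for the 3-pyridyl member it is 14.5 kcal/mol: the two lie 2.2 kcal/mol apart, and the 2-pyridyl member has the lower barrier. The change from M06-2X/def2-TZVP to ωB97M-V/def2-TZVP moves the 2-pyridyl member's barrier by -0.6 kcal/mol and the 3-pyridyl member's by -0.5 kcal/mol; with its sign, as the 3-pyridyl member's barrier less the 2-pyridyl member's, the gap reads +2.1 kcal/mol and then +2.2 kcal/mol: a move of 0.1 kcal/mol. Over 570 counted pairs, made of 377 reactions of this class, a gap moves by 0.4 kcal/mol in the median where a barrier moves by 1.0 kcal/mol (sizes alone), and by 0.8 kcal/mol or less in eight pairs of ten; among the 402 pairs with a called gap at M06-2X/def2-TZVP the order is the same at ωB97M-V/def2-TZVP for 358, the other way round for none and too close to call for 44; this pair is one of those counted. If a further pair of this class is in question, take the gap at M06-2X/def2-TZVP as the estimate of the gap at ωB97M-V/def2-TZVP, usually to within 0.8 kcal/mol; a single barrier is another matter: its median move, 1.0 kcal/mol, is at least twice the gap's, 0.4 kcal/mol; these numbers are on the change of level alone, not on how true either level is. For this pair the gap's move is 0.1 kcal/mol: within the 0.8 kcal/mol that covers eight cases of ten; the 2-pyridyl member has the lower barrier at M06-2X/def2-TZVP and at ωB97M-V/def2-TZVP alike: the order holds.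

How often such an estimate holds was counted on some computed cases of the class; for further cases it may hold less often.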